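Reacting atoms as drawn, in `CC(=O)c1ccc([C@H:3]2[CH:4]=[CH:2][CH2:7][N:1]=[N:6]2)cc1>>CC(=O)c1ccc(/[CH:3]=[CH:4]\[CH:2]=[CH2:7])cc1.[N:1]#[N:6]`: C3 carries one hydrogen and an aryl group, a benzene ring with an acetyl group para to C3. That aryl group is the one substituent on any of the reacting atoms, and C3 is the one stereocentre of `CC(=O)c1ccc([C@H:3]2[CH:4]=[CH:2][CH2:7][N:1]=[N:6]2)cc1`. Next to C3 stands C4, with a single hydrogen, and next to C4 stands C2, also with a single hydrogen. C7 is a methylene carbon, bonded to C2 and N1. N1 and N6 carry neither hydrogen nor any group: N1 is bonded to C7 and N6, and N6 is bonded to N1 and C3.

Walking round the ring: C3, C4, C2, C7, N1, N6, then back to C3. That makes a six-membered ring of four carbons and two nitrogens, with two double bonds as drawn, C4-C2 and N1-N6. The two carbons bonded to nitrogen differ in what they bear: C3 has the aryl group and one hydrogen, C7 has two hydrogens. The acetyl group stands at the far end of the benzene ring, and no bond of the benzene ring or the acetyl group changes between the two sides of the arrow.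

The step drawn here, read from left to right, is a retro-Diels-Alder loss of dinitrogen from a 3,6-dihydropyridazine to a diene.

Now the bookkeeping, bond by bond. Two bonds break, C3-N6 and C7-N1, and both are ring bonds between carbon and nitrogen. With these gone, one molecule becomes two. N1 and N6 leave as `[N:1]#[N:6]`, and N1-N6 rises to a triple bond. The four carbons stay joined as an open chain running C3, C4, C2, C7. In that chain, C3-C4 rises to a double bond, C2-C7 rises to a double bond, and C4-C2 drops to a single bond. The carbon product is `[CH2:7]=[CH:2]/[CH:4]=[CH:3]\c1ccc(C(C)=O)cc1`. C7 is now a terminal methylene end, and C3 is a doubly bonded carbon still bearing its hydrogen and the aryl group. C3 is no longer a stereocentre, and the C3-C4 double bond is drawn cis, with the aryl group and C2 on the same side.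

How far a bond has come means the share that it has made of its change in Wiberg bond order between the path's two ends; energies are electronic, at B3LYP-D3(BJ)/def2-SVP, in the gas phase, counted from the minimum at the reactant end of the path. The barrier comes to 8.3 kcal/mol, the reaction energy to -33.6 kcal/mol. At the saddle point C3-N6 measures 1.97 Å (bond order 0.50) and C7-N1 measures 1.70 Å (bond order 0.68). There the two breaking bonds have come 37% of their way on the mean; in its class, 274 steps computed alike, the median is 38% and eight of ten lie between 35% and 41%: this step lies inside that span. Up to a reaction energy of -31.5 kcal/mol, their median, these steps make up the more downhill half, with saddle points at a median of 38%; the other half at 39%: within a point of each other: in this class the two halves do not part; this step is of the more downhill half. From class to class: of the 87 classes computed alike, the third whose median reaction energies are the most downhill (-107.9 kcal/mol to -31.5 kcal/mol) has its classes' saddle points at a median of 27%, the middle third 39%, the third at the uphill end (-9.5 kcal/mol to +39.7 kcal/mol) 51%; this step's class, at -31.5 kcal/mol, is of the first third; for related steps textbooks know this direction, the more downhill the earlier the saddle point, as the Hammond postulate. On a next step of this step's class allow for 3 points to either side of the class's median: eight of ten or more of its steps lie within that.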